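In `CC[C:3]1=[CH:8][CH:7]=[CH:4]C1.NC(=O)[CH:5]=[CH2:6]>>CC[C@:3]12C[C@H:4]([CH:7]=[CH:8]1)[C@@H:5](C(N)=O)[CH2:6]2`, an ethyl group sits on C3 and a carbamoyl group on C5, and each of these atoms is a terminus of a new bond. Of the other two termini, C4 bears one hydrogen and C6 two. The molecule with the ethyl group is a ring of five carbons with two double bonds. C3-C6 and C4-C5 are new bonds; C3-C8, C7-C4 and C6-C5 each drop to a single bond, and C7-C8 rises to a double bond. The product is bicyclic, and C3 in it is a quaternary carbon that bears the ethyl group. The step drawn here, read from left to right, is a Diels-Alder reaction. At the transition state the reacting atoms form a ring of six atoms, on the exo path, with the amide carbonyl group s-cis to the reacting C5-C6 double bond.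

The forecaster reasoned that the amide group would draw electron density from the alkene and bring the barrier down. It thought the ethyl group would help slightly as a weak donor. The forecaster expected the quaternary carbon forming at C3 to add a little to the barrier. For the reaction energy, the forecaster reasoned that trading two pi bonds for two new single bonds should release energy. It expected the quaternary carbon and the lost conjugation of the amide to trim that release a little.

For what follows, energies are given in electronic energy at ωB97M-V/def2-TZVP//B3LYP-D3(BJ)/def2-SVP in the gas phase and a barrier is counted from the separated molecules, unless something else is named. The calculation finds a barrier that comes to 13.0 kcal/mol in electronic energy above the separated molecules at ωB97M-V/def2-TZVP//B3LYP-D3(BJ)/def2-SVP in the gas phase. The blind forecast of 17.0 kcal/mol for the barrier in electronic energy above the separated molecules at ωB97M-V/def2-TZVP//B3LYP-D3(BJ)/def2-SVP in the gas phase was 4.0 kcal/mol too high.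

The same saddle point carries a different number at each level. Keeping the structures of the saddle point and of the minima on both sides as B3LYP-D3(BJ)/def2-SVP gave them, the barrier in electronic energy above the separated molecules in the gas phase is 7.3 kcal/mol at B3LYP-D3(BJ)/def2-SVP, 17.3 kcal/mol at B3LYP/6-31G(d), 11.6 kcal/mol at B3LYP-D3(BJ)/def2-TZVP and 13.0 kcal/mol at ωB97M-V/def2-TZVP. The step away from the geometry's own level can be taken one change at a time. Going from B3LYP-D3(BJ)/def2-SVP to B3LYP/6-31G(d)//B3LYP-D3(BJ)/def2-SVP, in electronic energy in the gas phase, raises the barrier, counted from the separated molecules, by 10.0 kcal/mol. In the second comparison, going from B3LYP-D3(BJ)/def2-SVP to B3LYP-D3(BJ)/def2-TZVP//B3LYP-D3(BJ)/def2-SVP, in electronic energy in the gas phase, raises the barrier, counted from the separated molecules, by 4.3 kcal/mol.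

The continuum media come last, with two models for each of two solvents. With the first solvent, the barrier, counted from the separated molecules, rises by 2.1 kcal/mol on the way from the gas phase into a conductor-like polarizable continuum model of acetonitrile, at B3LYP-D3(BJ)/def2-SVP, in electronic energy. With the same solvent and the other model, the barrier, counted from the separated molecules, rises by 2.9 kcal/mol on the way from the gas phase into the SMD (solvation model based on density) continuum model of acetonitrile, at B3LYP-D3(BJ)/def2-SVP, in electronic energy. For the second solvent, the barrier, counted from the separated molecules, rises by 1.2 kcal/mol on the way from the gas phase into a conductor-like polarizable continuum model of toluene, at B3LYP-D3(BJ)/def2-SVP, in electronic energy. Finally, the barrier, counted from the separated molecules, rises by 2.2 kcal/mol on the way from the gas phase into the SMD (solvation model based on density) continuum model of toluene, at B3LYP-D3(BJ)/def2-SVP, in electronic energy.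

There remains the place where the step leads. The path closes with a reaction energy that comes to -25.8 kcal/mol in electronic energy between the minima at the two ends of the path at ωB97M-V/def2-TZVP//B3LYP-D3(BJ)/def2-SVP in the gas phase. The geometry's own level gives a reaction energy that comes to -20.9 kcal/mol in electronic energy between the minima at the two ends of the path at B3LYP-D3(BJ)/def2-SVP in the gas phase. The calculation also yields a reaction energy that comes to -30.6 kcal/mol in electronic energy between the separate, relaxed molecules of the two sides at ωB97M-V/def2-TZVP//B3LYP-D3(BJ)/def2-SVP in the gas phase. The blind forecast of -27.0 kcal/mol for the reaction energy in electronic energy between the separate, relaxed molecules of the two sides at ωB97M-V/def2-TZVP//B3LYP-D3(BJ)/def2-SVP in the gas phase was 3.6 kcal/mol too high.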